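`[Cl:1][C:7][Cl:4].CC(C)(C(F)(F)F)[C:6]#[CH:3]>>CC(C)(C(F)(F)F)[C:6]1=[CH:3][C:7]1([Cl:1])[Cl:4]`

`[Cl:1][C:7][Cl:4].COc1ccccc1C(C)(C)[C:6]#[CH:3]>>COc1ccccc1C(C)(C)[C:6]1=[CH:3][C:7]1([Cl:1])[Cl:4]`

The two reactions shown share their class: either one, taken from left to right as drawn, is an addition of a singlet carbene to an alkyne (a cyclopropene forms).

One group is changed between the two structures: where the trifluoromethyl member has a trifluoromethyl group, the 2-methoxyphenyl member has a 2-methoxyphenyl group. The left-hand side of each reaction holds two separate molecules. One is the carbene, whose carbon C7 carries the two chlorines Cl1 and Cl4. The other is a terminal alkyne, with C3 as the end carbon, bearing its hydrogen, and C6 as the inner carbon. The right-hand side holds one molecule, a cyclopropene with a three-membered ring. Two new bonds, C7-C3 and C7-C6, close that ring, and the left-hand side has neither of them. C3-C6 is drawn as a triple bond on the left and a double bond on the right, so one of its three bonds is gone. In both members, C6 carries a carbon with two methyl groups, and the changed group hangs on that carbon. The changed group therefore sits one carbon away from C6, on the left-hand side and on the right-hand side alike. In the 2-methoxyphenyl member, the methoxy group sits on the benzene ring, on the carbon neighbouring the point of attachment.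

For both members the reaction energy is taken between the separate, relaxed molecules of the two sides, right-hand side less left-hand side; reactants and products keep the structures optimised at B3LYP-D3(BJ)/def2-SVP, at whichever level their energy is computed; what is compared throughout is the electronic reaction energy in the gas phase; lower means more negative or less positive, and a lower member is named only where the two differ by more than 1.0 kcal/mol.

The reaction energies at B3LYP-D3(BJ)/def2-SVP are -74.4 kcal/mol (the trifluoromethyl member) and -77.0 kcal/mol (the 2-methoxyphenyl member): the 2-methoxyphenyl member is lower in reaction energy by 2.6 kcal/mol.

At ωB97M-V/def2-TZVP the reaction energy of the trifluoromethyl member is -68.4 kcal/mol and that of the 2-methoxyphenyl member -70.4 kcal/mol; the difference comes to 2.0 kcal/mol, and the lower value belongs to the 2-methoxyphenyl member.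

The difference, the 2-methoxyphenyl member's reaction energy less the trifluoromethyl member's, is itself a reaction energy: that of a formal exchange, the 2-methoxyphenyl member's reaction run forwards and the trifluoromethyl member's run backwards.

The shifts from B3LYP-D3(BJ)/def2-SVP to ωB97M-V/def2-TZVP are +6.0 kcal/mol (the trifluoromethyl member) and +6.6 kcal/mol (the 2-methoxyphenyl member); with its sign, the difference is -2.6 kcal/mol before and -2.0 kcal/mol after the change, 0.6 kcal/mol apart.

For this class the count runs over 177 pairs, which draw on 135 reactions: this change of level shifts a reaction energy by 6.2 kcal/mol and the difference within a pair by 0.3 kcal/mol, median sizes; in eight pairs out of ten the difference changes by at most 0.8 kcal/mol; for the 79 pairs that can be ranked at B3LYP-D3(BJ)/def2-SVP, the ranking at ωB97M-V/def2-TZVP is the same in 61, reversed in none and too close to call in 18; that count includes this pair.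

For one more pair from the class, take the difference as it stands at B3LYP-D3(BJ)/def2-SVP and use that value at ωB97M-V/def2-TZVP: eight pairs out of ten stay within 0.8 kcal/mol; of the 79 ranked pairs the ranking survives in 61; one reaction energy alone shifts by 6.2 kcal/mol in the median, at least double the 0.3 kcal/mol of a difference; agreement between the two settings is counted; the accuracy of either level is a separate matter.

This pair's own difference changes by 0.6 kcal/mol between the two settings, within the rule's 0.8 kcal/mol; the ranking is the same both times: the 2-methoxyphenyl member lies lower at B3LYP-D3(BJ)/def2-SVP and at ωB97M-V/def2-TZVP.

How often such an estimate holds was counted on some computed cases of the class; for further cases it may hold less often.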